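What stands at the reacting atoms of `COC(=O)C[C:6]#[N+:7][S-:1].C[C:2]#[C:5]C=O>>COC(=O)C[c:6]1[n:7][s:1][c:2](C)[c:5]1C=O`? C6 carries a methylene group, which links it to the methyl ester group. N7, with a formal positive charge, joins C6 to S1, and S1 ends the chain with a formal negative charge. Across the alkyne, C2 bears a methyl group and C5 an aldehyde group.

The step drawn here, read from left to right, is a 1,3-dipolar cycloaddition of a nitrile sulfide to an alkyne.

What are the two molecules on the left? One is the nitrile sulfide, drawn with a triple bond C6-N7. The other is an alkyne aldehyde of four carbons, drawn with a triple bond C5-C2.

What stands on the right? There is one molecule, an isothiazole: a five-membered ring of one sulfur, one nitrogen and three carbons. It carries no formal charge.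

Which bonds are new? Two bonds form. The new bond C6-C5 ties the carbon bearing the methylene group to the carbon bearing the aldehyde group. The new bond S1-C2 ties the sulfur to the carbon bearing the methyl group.

Which bonds are gone? As drawn, no bond breaks. The ring holds C6 next to N7 and C5 next to C2, and it has no triple bond.

By reaction energy is meant the difference between the separate, relaxed molecules of the two sides; all energies are electronic energies in the gas phase; both levels are run on one set of geometries, from B3LYP-D3(BJ)/def2-SVP.

For this step the calculation gives a reaction energy of -87.3 kcal/mol at B3LYP-D3(BJ)/def2-SVP and of -83.8 kcal/mol at B3LYP-D3(BJ)/def2-TZVP: a shift of +3.5 kcal/mol.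

For this class (396 counted steps), the shift has a median of +3.0 kcal/mol, eight of ten from +1.8 kcal/mol to +4.3 kcal/mol; this step is among those counted and lies inside that span.

For a further step of this class, its reaction energy at B3LYP-D3(BJ)/def2-SVP plus 3.0 kcal/mol stands for the one at B3LYP-D3(BJ)/def2-TZVP; 1.3 kcal/mol is the margin, that span's farthest reach from its median; that margin is on the change of level alone.

For this step the rule yields -87.3 kcal/mol plus 3.0 kcal/mol, that is -84.3 kcal/mol; the value computed at B3LYP-D3(BJ)/def2-TZVP is -83.8 kcal/mol, a gap of 0.5 kcal/mol, inside the margin.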